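Let us put the drawing on the board and read it slowly: `C=C/[CH:2]=[N+:3](\C)[CH2-:6].C/[CH:4]=[CH:5]/CC#N>>C=C[C@@H:2]1[N:3](C)[CH2:6][C@@H:4](C)[C@@H:5]1CC#N`. On the left stands a chain of three atoms, C2, N3 and C6. C2 carries a vinyl group and one hydrogen, and it is drawn double to N3. N3 carries a methyl group and the formal positive charge. C6 is a methylene end with the formal negative charge, joined to N3 by a single bond. The second molecule is an open-chain alkene, with C4 drawn double to C5. C4 carries a methyl group and one hydrogen. C5 carries one hydrogen and a methylene group that bears the cyano group, and that cyano group stands one carbon away from the alkene.

On the right, we trace the labels around the new ring: C2 is joined to N3, N3 to C6, C6 to C4, C4 to C5 and C5 back to C2, which gives a ring of five atoms. N3 keeps its methyl group, and the formal charges are gone. C2, C4 and C5 are all drawn with a defined configuration. Two bonds form, C2-C5 and C6-C4. C2-N3 drops to a single bond, and C5-C4 drops to a single bond.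

As drawn, from left to right, this step is a 1,3-dipolar cycloaddition of an azomethine ylide to an alkene.

We want energies and bond orders next, and we fix their terms on the board. The level is B3LYP-D3(BJ)/def2-SVP in the gas phase, the energies are given in electronic energy and a barrier is counted from the complex of the two partners, unless something else is named. Bond orders are Wiberg bond orders in the IAO basis.

Take C2 with C5 and C6 with C4, the two pairs of atoms that the new bonds join. 3% of the way along the stretch of the path in which the bonds change, the electronic energy at B3LYP-D3(BJ)/def2-SVP in the gas phase lies 2.4 kcal/mol above the complex of the two partners; C2-C5 measures 2.91 Å (bond order 0.05), C6-C4 measures 2.77 Å (0.08).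

Where does the transition state lie? The transition state is reached at 37% of the stretch of the path in which the bonds change. How high does it stand? The calculation gives a barrier of 6.4 kcal/mol above the complex of the two partners, in electronic energy at B3LYP-D3(BJ)/def2-SVP in the gas phase. Beside that value we write a barrier of 8.1 kcal/mol above the complex of the two partners, in electronic energy at ωB97M-V/def2-TZVP//B3LYP-D3(BJ)/def2-SVP in the gas phase.

Is that transition state early or late? Early or late is judged here by the bond orders: on average the two forming bonds have come 28% of their way at the transition state (early under 40%, late over 60%), which makes it early; the place on the way, in per cent of the stretch, is a second measure. The path runs in one stage.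

Now the eye goes back to C2-C5 and C6-C4. 75% of the way along the stretch of the path in which the bonds change, the electronic energy at B3LYP-D3(BJ)/def2-SVP in the gas phase lies 14.3 kcal/mol below the complex of the two partners; C2-C5 measures 2.16 Å (bond order 0.63), C6-C4 measures 1.68 Å (0.88). At 75% of that stretch the path is not yet at its end: the energy there lies 29.2 kcal/mol above the minimum at the product end of the path. For the whole step the calculation finds a reaction energy that comes to -43.5 kcal/mol between the minima at the two ends of the path, in electronic energy at B3LYP-D3(BJ)/def2-SVP in the gas phase. With the geometries unchanged, a better level, ωB97M-V/def2-TZVP, gives this step a reaction energy of -54.3 kcal/mol.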